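Question: for `O=[C:6]([N:7]1[CH2:1][CH2:3]1)[CH3:8]>>O=[C:6]=[N:7][CH3:8].[CH2:1]=[CH2:3]`, which bonds change, how far has each come at the saddle point, and how high is the barrier?

The reactant `O=[C:6]([N:7]1[CH2:1][CH2:3]1)[CH3:8]` holds a three-membered ring made of N7, C1 and C3. N7 also carries an acetyl group through the carbonyl carbon C6, and C6 bears the oxygen and the methyl carbon C8. C1 and C3 are both methylene groups. The products are `O=[C:6]=[N:7][CH3:8]` and `[CH2:1]=[CH2:3]`. Setting the two drawings side by side gives the list of changes. N7-C1 breaks and N7-C3 breaks, so the ring is gone. C1-C3 rises to a double bond. C8-C6 breaks and C8-N7 forms, so the methyl group sits on nitrogen in the product. C6-N7 rises to a double bond. Four bonds form or break in one step, and three of them involve N7.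

From the structures the forecaster expected a demanding transition state, in which two ring bonds would weaken while the methyl group would bridge C6 and N7. The forecaster reasoned that the lone pair on N7 would be tied up with the carbonyl group, and mistakenly took this to make nitrogen a poor leaving partner, though an acyl group in fact makes an aziridine nitrogen a better leaving group. It reasoned that the methyl carbon would have neither a lone pair nor a pi system to ease its shift, and it expected a very high barrier on these grounds. For the geometry, the forecaster expected the opening of the ring to be the further advanced change, with both ring bonds to N7 stretched substantially. The forecaster thought that a three-centre shift should hold the methyl carbon close to C6.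

Now the transition state. The calculation gives lengths of 2.04 Å for C8-N7 and 1.65 Å for C8-C6 and 2.32 Å for N7-C1 and 2.32 Å for N7-C3 at the transition state. For reference, the calculation gives N7-C1 measuring 1.45 Å in the reactant as the data set optimised it and C8-C6 measuring 1.51 Å. On the ring bond: the blind forecast of 2.15 Å for N7-C1 at the transition state came out 0.17 Å too short. On the bond from methyl to carbonyl carbon: the forecast of 1.90 Å for C8-C6 came out 0.25 Å too long.

Lengths alone do not say how far a bond has come; in what comes next, by bond order is meant the Wiberg bond order in the IAO basis, by charge the IAO charge, at B3LYP-D3(BJ)/def2-SVP on the data set's geometries. For the two ring bonds the calculation gives this result: N7-C1 stands at 80% of its change in bond order at the transition state, and N7-C3 stands at 80% of its change in bond order. For the methyl shift: C8-C6 stands at 34% of its change in bond order, and C8-N7 stands at 28% of its change in bond order. On ring opening against the methyl shift: the blind forecast that N7-C1 would be further along than C8-C6 at the transition state holds: N7-C1 is further along than C8-C6 at the transition state. The ethylene unit shows C1-C3 with a bond order of 1.76 at the transition state, and the growing cumulene shows C6-N7 with a bond order of 1.58. Over the whole set, the four forming and breaking bonds have made 55% of their change in bond order on average, and the saddle point is central. The calculation also gives a synchronicity of 0.70 at the transition state.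

What remains is the energy. For all energies below, the level is ωB97X-D3/def2-TZVP in the gas phase and the energies are given in enthalpy, unless something else is named; a barrier is counted from the reactant as the data set optimised it. The energies at ωB97X-D3/def2-TZVP are those of the data set of Grambow, Pattanaik and Green; the set checked that the motion of the imaginary mode fits the bonds that change and reports no path followed down from the saddle point; bond orders, charges and any energy named at B3LYP-D3(BJ)/def2-SVP are ours, on the data set's geometries. The calculation gives a barrier of 67.5 kcal/mol in enthalpy at ωB97X-D3/def2-TZVP in the gas phase (above the reactant as the data set optimised it). On the height: the blind forecast of 70.0 kcal/mol for the barrier in enthalpy at ωB97X-D3/def2-TZVP in the gas phase (above the reactant as the data set optimised it) came out 2.5 kcal/mol too high. Comparing the two sides, the calculation gives a reaction energy of 2.8 kcal/mol in enthalpy at ωB97X-D3/def2-TZVP in the gas phase (between the two sides as the data set optimised them). For the back reaction it gives a reverse barrier of 64.8 kcal/mol in enthalpy at ωB97X-D3/def2-TZVP in the gas phase (above the products as the data set optimised them together, as one complex).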